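A: The forecaster saw the structures and the bonds that change, along with the level, the medium and what was asked. It saw no number of the calculation. The reaction as drawn is `c1cc(-c2cc(Cl)cc(c2)N[c:7]2[cH:4][c:2](C)nc(n2)N)ccc1C(C)=O.[CH3:3]>>[C@H:4]1([CH3:3])[C:7](Nc2cc(Cl)cc(-c3ccc(C(=O)C)cc3)c2)=NC(=N[C:2]1C)N`.

B: What can be read off that drawing?

A: The carbon of the methyl radical, C3, bonds to C4, a ring carbon that carries hydrogen. C4 is joined to C7, which bears the arylamino group, and to C2, which bears a methyl group. The one new bond drawn is C4-C3. In the product, C2 is drawn as the radical carbon. What happens here is an addition of a small carbon radical to a carbon of a six-membered aromatic ring.

B: What did the forecaster make of those structures?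

A: It reasoned that the new bond would cost the ring its aromatic stabilisation. The forecaster judged methyl addition to benzene to be the closest comparison. It thought that polar effects would offer no real help. It reasoned that delocalisation of the new radical onto nitrogen should give some help. It thought that the pyrimidine ring would be a little less aromatic than benzene. The forecaster concluded that these effects would roughly cancel, so that the barrier should stay close to the benzene value.

B: And what did it picture for the transition state?

A: It reasoned that an exothermic radical addition should have an early transition state, and that the forming C4-C3 bond should be long there.

B: What stands behind the numbers that come next?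

A: Gas-phase electronic energy is meant, measured from the isolated molecules. Energies and structures are those of OrbMol v2, which is a neural network potential.

B: What energies do the two sides and the climb come to?

A: The computation shows a reaction energy of -15.7 kcal/mol between the separated, relaxed molecules of both sides. The addition carries a barrier of 8.5 kcal/mol, and the blind guess of 9.5 kcal/mol for the barrier was 1.0 kcal/mol too high. The path started from a single starting conformer.

B: What about the ring bonds at C4?

A: On the side of C2, the geometries give a C4-C2 length of 1.38 Å at the path's start, C4-C2 at 1.40 Å at the transition state and C4-C2 at 1.50 Å at the product end of the path. On the side of C7, the ring has C7-C4 measuring 1.40 Å at the reactant end, C7-C4 at 1.43 Å in the transition state and C7-C4 at 1.51 Å in the path's last minimum.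

B: And C4-C3 itself?

A: That bond shows C4-C3 at 1.54 Å at the path's end. The other computed length is C4-C3 at 2.16 Å at the saddle, and the guess of 2.29 Å for C4-C3 turned out 0.13 Å too long. The potential imitates ωB97M-V with def2-TZVPD. A correction fitted to DFT on related steps raised the energy of the separated reactants by four tenths of a kcal/mol.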